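`c1(cc(ccc1)[CH2:3][C@H:2]1[CH2:7][N:9]([CH2:1][CH2:4][CH2:6]1)[C:8](Nc1cccnc1)=[O:5])Oc1ccc(F)cc1`

A: Beside the ring sit a urea on N9, through C8 with its O5 and an amino arm to a pyridine ring, and on C2 the methylene C3, which leads to a benzene ring carrying an aryl ether.

B: Here is the drawing: `c1(cc(ccc1)[CH2:3][C@H:2]1[CH2:7][N:9]([CH2:1][CH2:4][CH2:6]1)[C:8](Nc1cccnc1)=[O:5])Oc1ccc(F)cc1`

A: The moving part is the ring itself, C1-C4-C6-C2-C7-N9.

B: What happens here is a piperidine ring moving out of its chair.

A: In the chair, C3 on C2 is equatorial.

B: A chair lies at the start and a boat-like form at the end.

A: Where do the numbers come from?

B: The origin of both energies and geometries is OrbMol v2 (a neural network potential).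

A: The forecaster reasoned that N9 shared its lone pair with C8-O5 and held that ring corner nearly flat, leaving the torsions around it softer than those at a saturated carbon. Fewer eclipsing hydrogens were therefore expected at the crest, and the forecaster placed the barrier a little below that of plain cyclohexane, provided the path crossed near N9. The arm on C2 was thought to stay pseudo-equatorial in the twist-boat and to add only a small penalty through gauche contact with C6 and C7, while the aryl ether swung clear. The forecaster judged that O5 and the pyridyl amino arm might gain or lose a little contact with the hydrogens on C7 and C1, and that these changes roughly cancelled. The end form was pictured as keeping some torsional strain, though less than a saturated ring, since the flat nitrogen tolerated the twist.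

B: Energies are gas-phase electronic energy, measured from the starting minimum.

A: The path crosses a saddle point 5.4 kcal/mol above the start.

B: The path began from one initial conformer.

A: For the barrier the guess came to 10.3 kcal/mol, 4.9 kcal/mol too high.

B: The step ends 2.7 kcal/mol above its start.

A: That end leaves a barrier of 2.7 kcal/mol for the way back.

B: The guess of 5.2 kcal/mol for the end minus the start came out 2.5 kcal/mol too high.

A: How far does the ring pucker?

B: The total pucker of the ring reads 0.60 Å in the transition structure, against 0.55 Å in the chair and 0.74 Å in the boat-like form.

A: The potential approximates ωB97M-V in def2-TZVPD.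

B: The twist about C8-N9 (zero when flat) is about 0° at the transition state.

A: The other chair lies beyond this step and was not calculated.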